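In `Fc1cc(F)cc(S[C:5]([O:6][CH2:3][CH:8]=[CH2:1])=[S:7])c1>>Fc1cc(F)cc(S[C:5](=[O:6])[S:7][CH2:1][CH:8]=[CH2:3])c1`, S7-C1 forms and O6-C3 breaks. As drawn, from left to right, this step is a [3,3] rearrangement of an O-allylic thiono compound to the S-allylic thiolo compound, drawn as one step. The molecule on the left has a central carbon, C5, with three partners: S7 through a double bond, O6 through a single bond, and another sulfur atom, also through a single bond, which carries the benzene ring. That ring has six carbons, with fluorine atoms at both positions meta to the sulfur atom. O6 holds an allyl chain at its methylene carbon C3; the chain runs on to the methine carbon C8 and ends in the terminal methylene carbon C1, which has a double bond to C8. C1 and C3 each bear two hydrogen atoms and C8 bears one, and no carbon of the chain has any other substituent. The reacting atoms form a ring of six atoms: S7, C5, O6, C3, C8 and C1. On the right, C5-O6 rises to a double bond and S7-C5 drops to a single bond. The product is a carbonyl compound with two sulfur atoms on C5, one of them S7, which now carries the allyl chain through C1. In that chain C8-C1 drops to a single bond and C3-C8 rises to a double bond, and C3 is the terminal methylene carbon. Neither molecule has a formal charge. A reaction energy is the difference between the reactant and the product, each at its lowest located minimum; all energies are electronic energies in the gas phase; the two levels differ in how the energy is computed, not in the structures: the geometries are those of B3LYP-D3(BJ)/def2-SVP. At M06-2X/def2-TZVP this step's reaction energy is -12.6 kcal/mol; at ωB97M-V/def2-TZVP it is -13.7 kcal/mol: a shift of -1.1 kcal/mol. For this class (344 counted steps), the shift has its median at -1.4 kcal/mol; -1.8 kcal/mol to -1.1 kcal/mol holds eight of ten; this step, one of those counted, lies at the upper end of that span. With a further step of this class in hand, the reaction energy at ωB97M-V/def2-TZVP is estimated as the one at M06-2X/def2-TZVP less 1.4 kcal/mol, with a margin of 0.4 kcal/mol, as far as that span reaches from the median; what the margin covers is the shift's spread among the counted steps, not the error of either level. On this step: -12.6 kcal/mol less 1.4 kcal/mol gives -14.0 kcal/mol; the calculation at ωB97M-V/def2-TZVP has -13.7 kcal/mol, a gap of 0.3 kcal/mol, inside the margin.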